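`C[N-:8][N+:3]#[C:5]C(F)(F)F.CC[C:7]#[C:1]C`

How far does the barrier of one ring closure move when the only change is the group on C7 of the alkyne, and which other computed quantity moves with it from member to member?

The ethyl member serves as the model, drawn with its reacting atoms labelled: `C[N-:8][N+:3]#[C:5]C(F)(F)F.CC[C:7]#[C:1]C>>CC[c:7]1[n:8](C)[n:3][c:5](C(F)(F)F)[c:1]1C`. All four members share this scheme and these labels. The three-atom unit N8, N3 and C5 of `C[N-:8][N+:3]#[C:5]C(F)(F)F` meets the triple bond C1-C7 of the alkyne. Two new bonds form, C5-C1 and N8-C7, and the reacting atoms make up a ring of five atoms at the transition state. The three remaining ring bonds, C5-N3, N3-N8 and C1-C7, are already drawn in the two partners and stay in the product, `CCc1c(C)c(C(F)(F)F)nn1C` for this member. As drawn, no bond breaks in any member.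

The partner with N8 is common to the whole series: N8 carries a methyl group and C5 a trifluoromethyl group. On the alkyne, C1 carries a methyl group in every member. The variation sits on C7, the carbon that takes up the new bond from N8, and so directly on a reacting atom. The alkynes are `C[C:1]#[C:7]CC` for the ethyl member, `C[C:1]#[C:7]COC` for the methoxymethyl member, `C[C:1]#[C:7]CO` for the hydroxymethyl member and `C[C:1]#[C:7]SC` for the methylthio member. As drawn, they fall into two groups by the atom bound to C7. In the ethyl, methoxymethyl and hydroxymethyl members that atom is a methylene carbon; in the methylthio member it is sulfur. Within the first group, the atom one step beyond the methylene is carbon in the ethyl member and oxygen in the other two, and that oxygen carries a methyl group in the methoxymethyl member and a hydrogen in the hydroxymethyl member.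

Does the change of group on a reacting atom show in the height of the barrier, and does it separate the two groups? What follows is electronic energy at ωB97M-V/def2-TZVP on geometries from B3LYP-D3(BJ)/def2-SVP in the gas phase wherever nothing else is named, with each barrier counted from the complex of the two partners. In rising order of the barrier in electronic energy above the complex of the two partners at ωB97M-V/def2-TZVP//B3LYP-D3(BJ)/def2-SVP in the gas phase: the hydroxymethyl member, 12.2 kcal/mol; the ethyl member, 14.2 kcal/mol, and the methoxymethyl member, 14.4 kcal/mol, and the methylthio member, 15.2 kcal/mol, about the same. Between these members lies a range of 3.0 kcal/mol between the lowest and the highest value of the barrier in electronic energy above the complex of the two partners at ωB97M-V/def2-TZVP//B3LYP-D3(BJ)/def2-SVP in the gas phase in the series. Beside it stands a range of 2.1 kcal/mol between the lowest and the highest value of the barrier in electronic energy above the complex of the two partners at B3LYP-D3(BJ)/def2-SVP in the gas phase in the series.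

With the barriers in place, the next quantity is the energy of the whole step. Does it change from member to member along with the barrier? In rising order of the reaction energy in electronic energy between the minima at the two ends of the path at ωB97M-V/def2-TZVP//B3LYP-D3(BJ)/def2-SVP in the gas phase: the ethyl member, -111.8 kcal/mol, and the hydroxymethyl member, -111.8 kcal/mol, and the methoxymethyl member, -111.7 kcal/mol, and the methylthio member, -111.2 kcal/mol, about the same.

A further place to look is the transition state itself. How far has each system moved from the complex, and how do the two new bonds stand relative to each other? The charges are IAO charges and the bond orders are of Wiberg's kind, in the IAO basis, at B3LYP-D3(BJ)/def2-SVP. The transition state is early in all four members. Which of the two new bonds, C5-C1 or N8-C7, has come further at the saddle point? The optimised structures have lengths of 2.34 Å for C5-C1 and 2.49 Å for N8-C7 at the transition state of the ethyl member and lengths of 2.33 Å for C5-C1 and 2.48 Å for N8-C7 at the transition state of the hydroxymethyl member. Beside them stand lengths of 2.37 Å for C5-C1 and 2.45 Å for N8-C7 at the transition state of the methoxymethyl member and lengths of 2.32 Å for C5-C1 and 2.54 Å for N8-C7 at the transition state of the methylthio member. At the transition state of the ethyl member, C5-C1 and N8-C7 are about equally far along, and at the transition state of the hydroxymethyl member, C5-C1 and N8-C7 are about equally far along. C5-C1 and N8-C7 are about equally far along at the transition state of the methoxymethyl member, and at the transition state of the methylthio member, C5-C1 and N8-C7 are about equally far along.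

The varied group stands directly on C7. What charge does that carbon carry at the transition state in each member? In rising order of the charge on C7 at the transition state: the methylthio member, -0.24 e; the methoxymethyl member, -0.09 e, and the hydroxymethyl member, -0.07 e, about the same; the ethyl member, -0.04 e. And C1, the other end of the triple bond, which bears the same methyl group throughout? At this carbon the calculation places C1 with a charge of -0.07 e at the transition state of the ethyl member and C1 with a charge of -0.05 e at the transition state of the hydroxymethyl member. Completing the series are C1 with a charge of -0.04 e at the transition state of the methoxymethyl member and C1 with a charge of -0.04 e at the transition state of the methylthio member.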